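I start with what is drawn. The reactant is `[H]/N=[C:5](/C)[CH:1](O)[C:4](=[O:7])[NH2:3]`. C1 is the middle carbon. It carries a hydroxyl group and one hydrogen. On one side of it sits C5, an imine carbon that also bears a methyl group. On the other side sits C4, the amide carbon, double-bonded to O7 and single-bonded to the amino nitrogen N3.

Now the products: `O[CH:1]=[C:4]=[O:7]` and `[H]/N=[C:5](/C)[NH2:3]`. The amino group has moved. C5-N3 forms. C1-C5 breaks. C4-N3 breaks. C1-C4 rises to a double bond. The four atoms C5, N3, C4 and C1 make the ring of the transition state. One fragment keeps C1, C4 and O7. The other keeps C5, N3, the methyl group and the imine nitrogen.

What would one expect from the structures alone? The forecaster reasoned that C5 is electrophilic and that N3 still has a lone pair to give. It expected C5-N3 to change ahead of C4-N3, with the breaking driven by the push of the new contact. The forecaster concluded that addition and then fragmentation would show as two stages through a single saddle. The forecaster judged the products to lie above the reactant, so it expected a late transition state. It thought that a four-center transition state with no charge relief should be costly, and it guessed its barrier from that.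

I commit to conventions before I look at anything. For energies, barriers are counted from the minimum at the reactant end of the path; unless something else is named they are given in electronic energy, in the gas phase, at B3LYP-D3(BJ)/def2-SVP. For the bonds, bond orders are Wiberg bond orders in the IAO basis and charges are IAO charges.

Now I walk the path from the reactant end. I look at the ring while all four atoms still matter, and I ask where each of the three bonds stands. The calculation gives a point there: at 25% of the stretch of the path in which the bonds change the electronic energy at B3LYP-D3(BJ)/def2-SVP in the gas phase is 62.3 kcal/mol above the minimum at the reactant end of the path, with C5-N3 at 2.15 Å (bond order 0.13), C1-C5 at 2.14 Å (0.53), C4-N3 at 1.42 Å (1.04).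

Next I want the top. Where is it? The calculation places it plainly: the transition state comes at 38% of the stretch of the path in which the bonds change. On the position of the saddle: the blind forecast that the transition state would be late does not hold: judged by how far the bond changes have come, the transition state is central.

How high is it? The calculation gives a barrier of 76.6 kcal/mol in electronic energy above the minimum at the reactant end of the path at B3LYP-D3(BJ)/def2-SVP in the gas phase. Beside it stands a barrier of 82.6 kcal/mol in electronic energy above the minimum at the reactant end of the path at ωB97M-V/def2-TZVP//B3LYP-D3(BJ)/def2-SVP in the gas phase. On the height: the blind forecast of 45.0 kcal/mol for the barrier in electronic energy above the minimum at the reactant end of the path at B3LYP-D3(BJ)/def2-SVP in the gas phase came out 31.6 kcal/mol too low.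

Now the sequence of the two breaking bonds. The calculation says that along the path C1-C5 changes before C4-N3. On the new bond against the amide bond: the blind forecast that C5-N3 would change before C4-N3 along the path stays open: the calculation does not settle it.

What about the shape of the whole path? On the number of stages: the forecast that the path would run in two stages does not hold: the path runs in one stage.

One thing is left to check. I go to the product end and look at how the two fragments stand to each other, bond by bond. The calculation shows that at 99% of the stretch of the path in which the bonds change the electronic energy at B3LYP-D3(BJ)/def2-SVP in the gas phase is 52.0 kcal/mol above the minimum at the reactant end of the path, with C5-N3 at 1.40 Å (bond order 1.09), C1-C5 at 3.02 Å (0.01), C4-N3 at 2.28 Å (0.16).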